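`CC(=O)[C:6](C(C)=O)=[S+:4][O-:2].FC(F)(F)[C:8]#[CH:5]`

Start with the ring of five atoms you will follow today: C6, S4, O2, C5 and C8. In the sulfine, three of them stand in a chain, with C6 double-bonded to S4 and S4 single-bonded to O2. The other two, C8 and C5, are the ends of the triple bond of the alkyne. Here is the reaction as drawn: `CC(=O)[C:6](C(C)=O)=[S+:4][O-:2].FC(F)(F)[C:8]#[CH:5]>>CC(=O)[C:6]1(C(C)=O)[S:4][O:2][CH:5]=[C:8]1C(F)(F)F`. As drawn, from left to right, this step is a 1,3-dipolar cycloaddition of a sulfine (a thiocarbonyl oxide) to an alkyne.

Now read the drawing with me, atom by atom. C6 carries two acetyl groups. S4 carries the formal positive charge and O2 the formal negative charge. C8 bears the trifluoromethyl group and C5 bears the one hydrogen. On the right of the arrow the formal charges are gone, and you can walk round the ring: C6 to S4, S4 to O2, O2 to C5, C5 to C8, C8 back to C6. Two bonds form, C6-C8 and O2-C5. C6-S4 drops to a single bond, and C8-C5 drops to a double bond. In the drawn product, both acetyl groups still sit on C6, and S4 and O2 are still joined to one another. Take your time here: all of this you can read from the drawing, and you need no computer for it.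

You have the atoms. What remains open is where they stand along the path and how high the energy goes. You need the ground rules next. Here the level is B3LYP-D3(BJ)/def2-SVP in the gas phase, energies are told in electronic energy and a barrier is measured from the complex of the two partners, save where something else is named. By bond order is meant the Wiberg bond order in the IAO basis.

Now look at two pairs of atoms, C6 with C8 and O2 with C5. 4% into the stretch of the path in which the bonds change, the electronic energy at B3LYP-D3(BJ)/def2-SVP in the gas phase stands at 10.6 kcal/mol above the complex of the two partners; C6-C8 is 2.72 Å long (bond order 0.06), O2-C5 is 2.44 Å long (0.08).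

Where does the transition state lie? The transition state lies at 39% of the stretch of the path in which the bonds change. How high does it stand? The calculation gives a barrier that comes to 18.6 kcal/mol above the complex of the two partners, in electronic energy at B3LYP-D3(BJ)/def2-SVP in the gas phase. Beside it stands a barrier that comes to 27.0 kcal/mol above the complex of the two partners, in electronic energy at ωB97M-V/def2-TZVP//B3LYP-D3(BJ)/def2-SVP in the gas phase. Is this transition state early or late? Early or late is judged here by the bond orders: on average the two forming bonds have come 29% of their way at the transition state (early under 40%, late over 60%), which makes it early; the place on the way, in per cent of the stretch, is a second measure. The path has a single stage.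

Keep your eye on C6-C8 and O2-C5, and on the energy beside them. 48% into the stretch of the path in which the bonds change, the electronic energy at B3LYP-D3(BJ)/def2-SVP in the gas phase stands at 16.7 kcal/mol above the complex of the two partners; C6-C8 is 2.23 Å long (bond order 0.41), O2-C5 is 1.91 Å long (0.51). Next, the path goes on beyond the point at 48% of that stretch: the energy there is still 76.4 kcal/mol above the minimum at the product end of the path. Over the step you have a reaction energy that comes to -59.7 kcal/mol between the minima at the two ends of the path, in electronic energy at B3LYP-D3(BJ)/def2-SVP in the gas phase. Oxidised sulfur needs a larger basis than def2-SVP. B3LYP-D3(BJ)/def2-SVP puts this step's reaction energy too low: on the same geometries ωB97M-V/def2-TZVP gives -52.3 kcal/mol.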